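Read the reaction as drawn, `COC(=O)[c:9]1c(=O)o[cH:1][cH:7][cH:8]1.c1csc([CH:2]=[CH2:6])c1>>COC(=O)[C@:9]12C(=O)O[C@H:1]([CH:7]=[CH:8]1)[CH2:6][C@@H:2]2c1cccs1`, and start with the groups on the atoms that react. As drawn, from left to right, this step is a Diels-Alder reaction of a 2-pyrone with an alkene.

What sits on the reacting carbons of the pyrone? C9 carries the methyl ester group and is bonded to the carbonyl carbon of the lactone. C1 carries one hydrogen and is bonded to the ring oxygen. Between these two ends lie C8 and C7, each with one hydrogen. And on the alkene? C2 carries one hydrogen and the thiophene ring, attached through the ring carbon next to sulfur, while C6 is a methylene end with two hydrogens.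

Which bonds change? Two bonds form: C9-C2 joins the ester-bearing carbon to the thiophene-bearing carbon, and C1-C6 joins the carbon next to the ring oxygen to the methylene end. In the same step, C2-C6 drops to a single bond, as do C9-C8 and C7-C1, and C8-C7 rises to a double bond.

What is new in the product? It is a bicyclic lactone: C9 and C1 are now bridgeheads, joined by three two-atom bridges, namely the carbonyl carbon with the ring oxygen, C8-C7, and C2-C6. C9 is now a quaternary carbon.

Both barriers are electronic energies in the gas phase, counted from the separated molecules, on geometries from B3LYP-D3(BJ)/def2-SVP. At B3LYP-D3(BJ)/def2-SVP this step's barrier is 7.8 kcal/mol, at ωB97M-V/def2-TZVP 14.6 kcal/mol: a move by +6.8 kcal/mol. Among the 180 steps of its class computed alike the median move is +4.7 kcal/mol; between +3.9 kcal/mol and +6.2 kcal/mol lie eight of ten: this step lies over the upper end of that span. With the median of the class added, the barrier at B3LYP-D3(BJ)/def2-SVP met the one at ωB97M-V/def2-TZVP within 1.5 kcal/mol in eight of ten or more of the counted steps; the same sum and allowance serve for a next step computed alike. If nothing is added, this step's barrier at B3LYP-D3(BJ)/def2-SVP is 6.8 kcal/mol off the one at ωB97M-V/def2-TZVP; with the median added the sum reads 12.5 kcal/mol and misses by 2.1 kcal/mol: outside the allowance. This step belongs to the 180 steps counted.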